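Start with what sits where in `CC(C)[S@@:8]([CH2:2][CH:7]=[CH2:4])=[O:3]`. S8 carries an isopropyl group, the oxygen O3, and an allyl chain attached through the methylene C2. C7 is the middle carbon of that chain and C4 is its unsubstituted terminal carbon. In the product `CC(C)[S:8][O:3][CH2:4][CH:7]=[CH2:2]` the allyl chain hangs from O3 through C4. So C2-S8 breaks, C4-O3 forms, C7-C2 rises to a double bond, and C4-C7 and S8-O3 each drop to a single bond. The reacting atoms S8, O3, C4, C7 and C2 close a ring of five atoms at the saddle point.

What one would expect from the structures alone: the forecaster reasoned that electrons move in a closed loop and that bonding should be kept throughout. It reasoned that the bond from sulfur to carbon should be weak, so the climb was expected to lie below that of carbon-only shifts of this type. The forecaster argued that the sulfoxide should gain from its polar sulfur-oxygen bond, so the sulfenate side was expected to lie above the sulfoxide side.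

Convention for these notes: energies are given in electronic energy at ωB97M-V/def2-TZVP//B3LYP-D3(BJ)/def2-SVP in the gas phase, unless something else is named, and a barrier is counted from the reactant at its lowest located minimum. The calculation gives a barrier of 27.4 kcal/mol in electronic energy above the reactant at its lowest located minimum at ωB97M-V/def2-TZVP//B3LYP-D3(BJ)/def2-SVP in the gas phase. On the barrier: the blind forecast of 22.0 kcal/mol for the barrier in electronic energy above the reactant at its lowest located minimum at ωB97M-V/def2-TZVP//B3LYP-D3(BJ)/def2-SVP in the gas phase came out 5.4 kcal/mol too low.

Now the kinds of energy. For zero-point energy, going from electronic energy to electronic energy with zero-point energy moves the barrier by 0.7 kcal/mol, which counts as about the same. The enthalpy of activation is the difference in enthalpy between the saddle point and the reactant, meaning electronic energy plus zero-point and thermal terms. Here going from electronic energy to enthalpy lowers the barrier by 1.1 kcal/mol. For the harmonic free energy, going from electronic energy to free energy (harmonic, 1 atm) moves the barrier by 0.4 kcal/mol, which counts as about the same. With the low modes treated separately the calculation gives a barrier of 27.4 kcal/mol in free energy (low modes after Grimme, 1 atm) above the reactant at its lowest located minimum at ωB97M-V/def2-TZVP//B3LYP-D3(BJ)/def2-SVP in the gas phase. With the other standard state, going from electronic energy to free energy (low modes after Grimme, 1 M) moves the barrier by 0.0 kcal/mol, which counts as about the same.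

The starting point of the count is a choice of its own. For this step the calculation also gives a barrier of 25.7 kcal/mol in electronic energy above the minimum at the reactant end of the path at ωB97M-V/def2-TZVP//B3LYP-D3(BJ)/def2-SVP in the gas phase.

Finally the two sides of the step, for which the calculation gives a reaction energy of 2.1 kcal/mol in electronic energy between the separate, relaxed molecules of the two sides at ωB97M-V/def2-TZVP//B3LYP-D3(BJ)/def2-SVP in the gas phase. On the reaction energy: the blind forecast of 7.0 kcal/mol for the reaction energy in electronic energy between the separate, relaxed molecules of the two sides at ωB97M-V/def2-TZVP//B3LYP-D3(BJ)/def2-SVP in the gas phase came out 4.9 kcal/mol too high.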